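`O[CH:1]=[O:2].C=C[CH2:3][NH2:4]`

A hydroxyl group sits on C1 of formic acid, next to the double bond from C1 to O2, and a vinyl group sits on C3 of allylamine, next to the amino nitrogen N4: `O[CH:1]=[O:2].C=C[CH2:3][NH2:4]>>O[CH2:1][OH:2].[H]/[N:4]=[CH:3]/C=C`. A class here gathers steps in which the same bonds change; in this step a carbon-hydrogen bond forms, a hydrogen-oxygen bond forms, a carbon-hydrogen bond breaks, a hydrogen-nitrogen bond breaks, a carbon-nitrogen single bond becomes a double bond and a carbon-oxygen double bond becomes a single bond; its fellow members are steps that start from two molecules, from a public data set, recomputed here. In the steps of one class the same bonds change and the same ones share an atom; the members have at most 9 non-hydrogen atoms.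

Which hydrogens change places? There are two, and both start on the amine. H3 is one of the two hydrogens on C3, the carbon between the vinyl group and the nitrogen. H3-C3 breaks and C1-H3 forms, which carries H3 over to the carbon of the acid. H4 is one of the two hydrogens on N4. H4-N4 breaks and O2-H4 forms, which carries H4 over to the doubly bonded oxygen of the acid.

What happens to the bonds between the heavy atoms? C3-N4 rises to a double bond, and C1-O2 drops to a single bond. At the saddle point C1, O2, H4, N4, C3 and H3 form a ring of six atoms.

What is new in the products? Methanediol has two hydroxyl groups on C1, which now bears two hydrogens, the former H3 among them. The imine has one hydrogen on C3, beside the vinyl group, and one on N4.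

Counted from the separated molecules: electronic energies, gas phase, geometries from B3LYP-D3(BJ)/def2-SVP throughout. At B3LYP/def2-SVP this step's barrier is 39.8 kcal/mol, at B3LYP-D3(BJ)/def2-SVP 35.1 kcal/mol: a move by -4.7 kcal/mol. In its class, 47 steps computed alike, the same change comes to -4.5 kcal/mol in the median and to between -6.1 kcal/mol and -3.6 kcal/mol in eight of ten: this step lies inside that span. For a next step of this class computed alike, add the class's median to its barrier at B3LYP/def2-SVP and allow 1.6 kcal/mol either way for the barrier at B3LYP-D3(BJ)/def2-SVP: it held in eight of ten or more of these steps. For this step the sum of 39.8 kcal/mol and the median is 35.3 kcal/mol; the barrier at B3LYP-D3(BJ)/def2-SVP is 35.1 kcal/mol, 0.2 kcal/mol away, within the allowance; without the median the distance is 4.7 kcal/mol. This step is one of the 47 steps counted.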